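Notes to self, one forecast checked against one calculation. The forecaster could see the structures, the bonds that change, the level, the medium and what was asked. It could not see a single number of the calculation: no energy, no length, no bond order. So start where it started, with the drawing.

The step as drawn: `CC[N:3]=[N+:1]=[N-:2].c1cncc(C[C:7]#[CH:6])c1>>CC[n:3]1[n:1][n:2][cH:6][c:7]1Cc1cccnc1`.

The step drawn here, read from left to right, is a 1,3-dipolar cycloaddition of an azide to an alkyne.

Partner A is `CC[N:3]=[N+:1]=[N-:2]`, which bears N1, N2 and N3, and partner B is `[CH:6]#[C:7]Cc1cccnc1`, which bears C6 and C7.

Reading the left side: N3 carries the ethyl group and is doubly bonded to N1, the central nitrogen, with its formal plus charge. N1 is doubly bonded in turn to N2, the terminal nitrogen, with its formal minus charge. In the other molecule, C6 is the terminal alkyne carbon and still has its hydrogen, while C7 carries the methylene link to the pyridine ring. Reading the right side: two bonds form, N3-C7 and N2-C6, and they close a five-membered ring of N3, N1, N2, C6 and C7. C7-C6 is drawn triple on the left and sits in that ring on the right. The ethyl group and the pyridylmethyl arm end up on neighbouring ring atoms.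

Now the forecaster's line of thought, from those structures alone. The forecaster thought the ethyl group would be a weak donor and the arm would be only weakly withdrawing through its saturated carbon. The forecaster reasoned that neither group would offer strong electronic activation. It expected the two groups on neighbouring atoms to add to the barrier of this regioisomer. The forecaster reasoned that a strongly exothermic ring closure should have an early transition state with both forming bonds still long. On the two lengths, it expected N2-C6 to be the shorter bond. The forecaster mistook N2 for the more nucleophilic end of the dipole, which in an azide is the substituted nitrogen, here N3, and argued that C6 should be the more open end of the alkyne. It expected N3-C7 between the two substituted atoms to be the longer bond.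

On to the computed side. Convention for every energy below: unless the sentence names something else, read every energy as enthalpy at ωB97M-V/def2-TZVP on geometries from B3LYP-D3(BJ)/def2-SVP in the gas phase and every barrier as measured from the separated molecules.

Frontier orbitals of the two partners come next, with a gap of 6.0 eV from the HOMO of partner A to the LUMO of partner B at B3LYP-D3(BJ)/def2-SVP and a gap of 6.2 eV from the HOMO of partner B to the LUMO of partner A at B3LYP-D3(BJ)/def2-SVP. The path has a single stage. Over that one saddle point the calculation gives a barrier of 17.0 kcal/mol at ωB97M-V/def2-TZVP//B3LYP-D3(BJ)/def2-SVP in the gas phase, in enthalpy, above the separated molecules. The blind forecast of 26.5 kcal/mol for the barrier in enthalpy above the separated molecules at ωB97M-V/def2-TZVP//B3LYP-D3(BJ)/def2-SVP in the gas phase was 9.5 kcal/mol too high. For the step as a whole, the computed figure is a reaction energy of -74.0 kcal/mol at ωB97M-V/def2-TZVP//B3LYP-D3(BJ)/def2-SVP in the gas phase, in enthalpy, between the separate, relaxed molecules of the two sides.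

Now the saddle point itself, where the reacting atoms form a ring of five. The optimised structure has N3-C7 at 2.22 Å at the transition state. The forecast of 2.30 Å for N3-C7 was 0.08 Å too long, which counts as a hit. The second forming bond stands at N2-C6 at 2.12 Å. The forecast of 2.20 Å for N2-C6 was 0.08 Å too long, which counts as a hit. For scale, the triazole ring of the product has N3-C7 at 1.36 Å at the product end of the path and N2-C6 at 1.36 Å.

Lengths alone leave open how far each bond has come, and that needs a second convention: bond orders are Wiberg bond orders in the IAO basis and charges are IAO charges, at B3LYP-D3(BJ)/def2-SVP. The forming bonds show N3-C7 with a bond order of 0.26 at the transition state and N2-C6 with a bond order of 0.33. Inside the old framework the same structure has N3-N1 with a bond order of 1.48, N1-N2 with a bond order of 2.07 and C7-C6 with a bond order of 2.53. As for progress, N3-C7 stands at 20% of its change in bond order, while N2-C6 stands at 24% of its change in bond order. At the transition state, N2-C6 and N3-C7 are about equally far along. The two forming bonds have made 22% of their change in bond order on average at the transition state. The blind forecast that the transition state would be early holds: this is an early transition state.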